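If a group hops from one carbon to the carbon next door inside a single molecule, what does the calculation make of it when that group is a hydrogen and when it is not?

`C=N/[C:6](N)=[C:9](/[C:1](=O)O)[NH2:11]>>C=N[C:6](N)([C:1](=O)O)[C-:9]=[NH2+:11]` is the first reaction, and the place to start is its numbered atoms. There are four of them. C6 and C9 are the two carbons of a carbon-carbon double bond in the middle of an open chain. C6 carries an unlabelled amino group and the nitrogen of a methylene imine, a nitrogen doubly bonded to a terminal methylene carbon. C9 carries two groups as well. One is the amino nitrogen N11 with its two hydrogens. The other is C1, the carbon of a carboxylic acid group, with its carbonyl oxygen and its hydroxyl group.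

Now read across the arrow. The whole carboxyl group moves over by one carbon. C1-C9 breaks and C1-C6 forms. C9-C6 drops to a single bond, and C9-N11 rises to a double bond. In the product, `C=N[C:6](N)([C:1](=O)O)[C-:9]=[NH2+:11]`, C6 has four single bonds: to the imine nitrogen, to its amino nitrogen, to C1 and to C9. C9 now has two neighbours, C6 and N11, and is drawn with a formal negative charge. N11 keeps both of its hydrogens and is drawn with a formal positive charge. Every hydrogen stays where it was. The reactant has seven bonds to hydrogen: two on the methylene carbon, two on each amino nitrogen and one on the hydroxyl oxygen. All seven stand in the product too. At the saddle point three of the four named atoms form a ring, namely C1, C6 and C9, and the changing bond to N11 lies outside it.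

`N[c:7]1[n:13][cH:8][o:4][cH:12]1>>N[C@@H:7]1[N:13]=[CH:8][O+:4]=[C-:12]1` is the second reaction, with six named atoms. The molecule is a ring of five atoms, an oxazole, with an amino group on it. Going round, the ring atoms are C7, N13, C8, O4 and C12, and C12 is bonded back to C7. C7 carries the amino group. C8 stands between N13 and O4 and carries an unnamed hydrogen. C12 stands between O4 and C7 and carries H12, the sixth named atom.

Here the traveller is a single hydrogen. C12-H12 breaks and C7-H12 forms. C7-C12 drops to a single bond, and C12-O4 rises to a double bond. In the product, `N[C@@H:7]1[N:13]=[CH:8][O+:4]=[C-:12]1`, C7 has four single bonds, to the amino nitrogen, to the former H12, to N13 and to C12, and it is drawn as a stereocentre. N13 is doubly bonded to C8. C12 has two neighbours, C7 and O4, and is drawn with a formal negative charge, while O4 is drawn with a formal positive charge. The ring stays whole. The reactant has four bonds to hydrogen: two on the amino nitrogen, one on C8 and the one from C12 to H12. At the saddle point three of the six named atoms form a ring, namely H12, C7 and C12, and changing bonds lie outside it.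

Put the drawings next to each other. In both, something leaves one carbon and lands on the neighbouring carbon, and the carbon that receives it already bears an amino group. In both, the carbon left behind ends with two neighbours and a formal negative charge, doubly bonded to an atom with a formal positive charge. The drawings part in many places. One molecule is an open chain and the other a ring. The positive charge stands on a nitrogen in one product and on an oxygen in the other. The acid group and the methylene imine belong to the chain alone. Sorting the two migrations by what travels, in the second reaction a hydrogen is among the atoms whose bonds form or break, in the first reaction none is; both start from one molecule and end as one.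

Each barrier is counted from the minimum at the reactant end of the path; all stand at ωB97M-V/def2-TZVP on geometries from B3LYP-D3(BJ)/def2-SVP in the gas phase. Temperature 298.15 K; zero-point and thermal terms from a frequency calculation at B3LYP-D3(BJ)/def2-SVP. The first reaction's barrier in kcal/mol: electronic energy 63.2; with zero-point energy 61.5; enthalpy 61.2; free energy (harmonic, 1 atm) 62.3; free energy (low modes after Grimme, 1 M) 62.0. The barrier of the second reaction, kind by kind, in kcal/mol: 66.6 (electronic energy), 63.6 (with zero-point energy), 63.5 (enthalpy), 63.6 (free energy, harmonic, 1 atm), 63.6 (free energy, low modes after Grimme, 1 M). A move of the standard state from 1 atm to 1 M changes neither free-energy barrier: one species goes in and one saddle point comes out in each reaction. The low modes' treatment after Grimme moves the first reaction's barrier by -0.3 and the second's by 0.0 kcal/mol in the last step, apart from the standard state.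

For the carboxyl group that travels from C9 to C6, the first reaction's zero-point step, -1.7 kcal/mol, lies between the first and the last tenth of the 665 reactions from one molecule with no hydrogen among the atoms whose bonds form or break, whose changing bonds close a ring of three: median -1.8, first and last tenth -2.6 and -1.0 kcal/mol. With H12 travelling from C12 to C7, -3.0 kcal/mol is the second reaction's zero-point step; the 830 reactions from one molecule, where a hydrogen goes from carbon to carbon, have a median of -3.7, with the first tenth at -5.2 and the last at -2.7 kcal/mol: it lies between the two tenths. Carboxyl shift and hydrogen shift side by side: adding zero-point energy moves the second reaction's barrier by -3.0 and the first reaction's by -1.7 kcal/mol: the second reaction's step is the lower by 1.3 kcal/mol. Recall the seven bonds to hydrogen drawn in the open-chain acid and the four in the oxazole: above 2,500 cm-1 the first reaction has seven modes in the reactant and seven at the saddle point, the second four and three; in both the first count equals the number of bonds to hydrogen atoms; C12-H12, the one bond to hydrogen that breaks in the second reaction, stands beside one such mode that is missing at its saddle point; the first reaction has no bond to hydrogen that breaks and keeps every such mode. Keeping an eye on C12-H12, which breaks in the hydrogen shift, the calculation finds that of the two zero-point steps the modes above 2,500 cm-1 give -0.1 in the first reaction and -4.8 kcal/mol in the second, 4.7 kcal/mol apart, the lower in the second reaction; all other modes together give -1.6 in the first and +1.8 kcal/mol in the second. Our pair puts a wandering carboxyl group beside a wandering hydrogen, and in this pair, as in 79 of 100 of its kind, the lower zero-point step is that of the reaction with a hydrogen among the atoms whose bonds form or break. The modes above 2,500 cm-1 are the stretches of the bonds to hydrogen; in the second reaction the hydrogen whose bond breaks has no such stretch at the saddle point, and that stretch's zero-point energy comes off the barrier. For the carboxyl shift beside the hydrogen shift, the second reaction's barrier is the higher in both: by 3.4 kcal/mol in electronic energy and by 1.6 kcal/mol in free energy (low modes after Grimme, 1 M), a gap narrower by 1.8 kcal/mol.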